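In `Clc1cccc([C:3]2=[CH:6][CH:5]=[CH:9]C[CH2:4]2)c1>>Clc1cccc([C:3]2=[CH:4]C[CH2:9][CH:5]=[CH:6]2)c1` the carbon ring carries one substituent: a benzene ring with chlorine meta to the link, attached at C3. C3 stands right next to C4, the carbon that holds the named hydrogen H4. The step drawn here, read from left to right, is a [1,5]-sigmatropic hydrogen shift. The reactant is a cyclohexadiene, a six-membered carbon ring with two double bonds, C3-C6 and C5-C9, joined through the single bond C6-C5. C3 bears the aryl group and has no hydrogen of its own, while C6, C5 and C9 bear one hydrogen each. The other two ring atoms are saturated: C4 carries H4 and a second hydrogen, and an unlabelled methylene carbon links C4 to C9. The aryl group sits at one end of the diene, C9 is the other end, and C4 stands directly beside the aryl-bearing carbon. Nothing changes at the chlorine or in the benzene ring. H4 passes from C4 to C9: H4-C4 breaks and H4-C9 forms, so one bond to hydrogen is lost and one is made. Along the carbon path between those two atoms, C4-C3 rises to a double bond, C3-C6 drops to a single bond, C6-C5 rises to a double bond and C5-C9 drops to a single bond. The product `Clc1cccc([C:3]2=[CH:4]C[CH2:9][CH:5]=[CH:6]2)c1` is again a cyclohexadiene, now with its double bonds at C4-C3 and C6-C5; C4 bears one hydrogen, C9 bears two, and the aryl group on C3 stands on an inner carbon of the diene. The geometries come from B3LYP-D3(BJ)/def2-SVP; the barriers, electronic energies in the gas phase, count from the reactant at its lowest located minimum. 44.0 kcal/mol at B3LYP-D3(BJ)/def2-SVP, 44.6 kcal/mol at B3LYP-D3(BJ)/def2-TZVP: this step's barrier moves by +0.6 kcal/mol between the two. Its class, 502 steps computed alike, has a median of +1.4 kcal/mol for that change, with eight of ten from +0.7 kcal/mol to +1.9 kcal/mol: this step lies under the lower end of that span. What to allow for on a next step of this class computed alike: 0.7 kcal/mol around the barrier at B3LYP-D3(BJ)/def2-SVP with the class's median added, as in eight of ten or more of these steps. Held against this step: the sum, 45.4 kcal/mol, lies 0.8 kcal/mol from the barrier at B3LYP-D3(BJ)/def2-TZVP, 44.6 kcal/mol: outside the allowance.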